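`O=[C:3]=[CH:6]F.C1CC([CH:8]=[O:4])C1`

Two new bonds are needed here: C6-C8 forms and C3-O4 forms. In the same step C6-C3 drops to a single bond and C8-O4 drops to a single bond. Written out with labels, the fluoro member is `O=[C:3]=[CH:6]F.C1CC([CH:8]=[O:4])C1>>O=[C:3]1[C@H:6](F)[C@@H:8](C2CCC2)[O:4]1`. The bromo member joins `O=C=CBr` to the same aldehyde, `O=CC1CCC1`. The product of either member holds a new ring of four atoms, three carbons and one oxygen.

Nothing else differs between the two: the one change is the halogen on C6, fluorine in one member and bromine in the other. C6 gains a bond in this step, and the varied group sits directly on it. Before any account of this pair can be trusted, two things have to be known. What does the exchange do to the barrier? And what do the two transition states look like, bond by bond?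

Energies come next, and their terms need fixing: what follows is electronic energy at ωB97M-V/def2-TZVP on geometries from B3LYP-D3(BJ)/def2-SVP in the gas phase wherever nothing else is named, with each barrier counted from the separated molecules. On that footing, from the fluoro member to the bromo member the barrier in electronic energy above the separated molecules at ωB97M-V/def2-TZVP//B3LYP-D3(BJ)/def2-SVP in the gas phase goes up by 6.5 kcal/mol, from 10.5 kcal/mol to 17.0 kcal/mol.

A barrier by itself says nothing about structure. The saddle points have to be inspected, and the terms for that need fixing too: the charges are IAO charges and the bond orders are of Wiberg's kind, in the IAO basis, at B3LYP-D3(BJ)/def2-SVP. What is the broad position of each saddle point on the path? The transition state is early in both members.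

The varied group stands on C6. How far has C6-C8 come, then, and what charge sits on C8 and on O4? The two members are about the same in the share of its change in bond order that C6-C8 has made, the charge on C8 and the charge on O4, all at the transition state.

That leaves the second new bond. Which member has C3-O4 further on? The share of its change in bond order that C3-O4 has made at the transition state of the fluoro member, 40%, is smaller than that at the transition state of the bromo member, 50%.

A sceptic also wants the charge on the carbon that carries the halogen. The charge on C6 at the transition state of the bromo member, -0.41 e, is more negative than that at the transition state of the fluoro member, -0.05 e. At the other end of the old double bond, the charge on C3 at the transition state of the bromo member, 0.44 e, is more positive than that at the transition state of the fluoro member, 0.41 e.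

Where does each member end up once the ring is closed? The reaction energy in electronic energy between the separate, relaxed molecules of the two sides at ωB97M-V/def2-TZVP//B3LYP-D3(BJ)/def2-SVP in the gas phase for the bromo member, -38.2 kcal/mol, is higher than that for the fluoro member, -46.4 kcal/mol.

One check remains. What do the two barriers look like at the level of the geometries themselves? The barrier in electronic energy above the separated molecules at B3LYP-D3(BJ)/def2-SVP in the gas phase for the fluoro member, 6.4 kcal/mol, is lower than that for the bromo member, 12.5 kcal/mol.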